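The 2-methoxyphenyl member: `CC[C@@:4]1(c2ccccc2OC)[CH2:6][C:7](=O)[O:5]1>>CC[C:4](c1ccccc1OC)=[O:5].O=[C:7]=[CH2:6]`. The propyl member: `CCC[C@:4]1(CC)[CH2:6][C:7](=O)[O:5]1>>CCC[C:4](CC)=[O:5].O=[C:7]=[CH2:6]`. One class holds both reactions shown: taken from left to right as drawn, either one is a [2+2] cycloreversion of a beta-lactone to a ketene and a carbonyl compound.

Same in both members: the left-hand side is one molecule built on a four-membered ring, and the right-hand side is two molecules, one of them ketene. The ring atoms are C4, C6, C7 and O5, with a carbonyl oxygen outside the ring on C7 and an ethyl group on C4. On the right-hand side, C6 and C7 are the two ketene carbons, and C4 with O5 is the carbonyl group of a ketone. Gone on the right-hand side, for both members: C6-C4 breaks and O5-C7 breaks, so the ring no longer exists. New on the right-hand side: C6-C7 rises to a double bond in the ketene, and C4-O5 rises to a double bond in the ketone.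

The changed group is the other substituent on C4: a 2-methoxyphenyl ring in the 2-methoxyphenyl member, a propyl chain in the propyl member. On the left-hand side it is attached directly to C4, a ring atom and one of the atoms whose bonds change. On the right-hand side it stands on the same C4, now the carbonyl carbon of the ketone, and the ketene carries no part of it.

For both members the reaction energy is taken between the separate, relaxed molecules of the two sides, right-hand side less left-hand side; two reaction energies within 1.0 kcal/mol of each other are too close to call; otherwise the more negative one is named as the lower; the four numbers rest on the structures optimised at B3LYP-D3(BJ)/def2-SVP, on which the harmonic frequencies are computed at the same level; the four reaction energies are computed at B3LYP-D3(BJ)/def2-SVP for the gas phase; each free energy is that of ideal gases at 1 atm and 298.15 K; both reactions split one molecule into two; the entropy gained with the new free motion enters only the free energy, with a minus sign. The 2-methoxyphenyl member's reaction energy in electronic energy amounts to 28.5 kcal/mol, the propyl member's to 27.5 kcal/mol; neither is named as the lower, since 1.0 kcal/mol is too close to call. In free energy, 10.9 kcal/mol is computed as the reaction energy of the 2-methoxyphenyl member, 9.1 kcal/mol as that of the propyl member; the two differ by 1.8 kcal/mol, with the propyl member the lower. The propyl member's reaction energy less the 2-methoxyphenyl member's equals the energy of an exchange on paper, in which the propyl member's reaction runs forwards and the 2-methoxyphenyl member's backwards. From electronic energy to free energy, -17.6 kcal/mol is the shift of the 2-methoxyphenyl member's reaction energy and -18.4 kcal/mol that of the propyl member's; the difference between the two changes by 0.8 kcal/mol, from -1.0 kcal/mol to -1.8 kcal/mol. In this class, where 170 pairs of 138 reactions are counted, by size, reaction energies shift by 17.6 kcal/mol in the median and differences change by 0.6 kcal/mol; eight in ten differences change by no more than 1.1 kcal/mol; for the 136 pairs that can be ranked in electronic energy, the ranking in free energy is the same in 124, reversed in none and too close to call in 12; this pair is one of the pairs counted for the class. For one more pair from the class, no correction is applied: the difference in electronic energy is taken over in free energy, and eight times out of ten that misses by 1.1 kcal/mol or less; of the 136 ranked pairs the ranking survives in 124; a difference changes by 0.6 kcal/mol in the median, a reaction energy on its own shifts by 17.6 kcal/mol: at least twice as much; the accuracy of the harmonic treatment is not what these counts test. Carried over unchanged, this pair's difference would be off by 0.8 kcal/mol, within the 1.1 kcal/mol allowed; and a ranking is possible in free energy (the propyl member lower) but not in electronic energy.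

How often such an estimate holds was counted on some computed cases of the class; for further cases it may hold less often.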